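`C[C:5](=[S:4])[O:8][c:3]1ccccc1Oc1ccccc1`

Let us start at the board with the drawn structures. C5 carries a methyl group, is double-bonded to S4 and single-bonded to O8. O8 links C5 to C3, a carbon of a benzene ring, and the ring carbon next to C3 carries a phenoxy group. We write out the step in full: `C[C:5](=[S:4])[O:8][c:3]1ccccc1Oc1ccccc1>>C[C:5]([S:4][c:3]1ccccc1Oc1ccccc1)=[O:8]`. Comparing the two sides, C3-S4 forms and C3-O8 breaks, while O8-C5 rises to a double bond and C5-S4 drops to a single bond. As drawn, from left to right, this step is a 1,3 shift of an aryl group from oxygen to sulfur in O-aryl thiono compounds. S4 and O8 stay attached to C5 on both sides, so the aryl ring moves between two neighbours of the same carbon. The phenoxy group stays on its ring carbon on both sides as well.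

How high is the barrier to this shift? And how far does that number differ from one level to another on the same structures? The saddle point and the minima on both sides are optimised at B3LYP-D3(BJ)/def2-SVP in the gas phase, and every other level is a single point on those geometries. What follows is electronic energy at B3LYP-D3(BJ)/def2-SVP in the gas phase, with each barrier counted from the reactant at its lowest located minimum, wherever nothing else is named.

We begin with the geometry's own level, where the step carries a 41.9 kcal/mol barrier at B3LYP-D3(BJ)/def2-SVP in the gas phase, in electronic energy, above the reactant at its lowest located minimum. The single points then go up on the board one at a time. The opening entry is a 42.2 kcal/mol barrier at B3LYP/def2-SVP//B3LYP-D3(BJ)/def2-SVP in the gas phase, in electronic energy, above the reactant at its lowest located minimum. Beneath it we write a 48.2 kcal/mol barrier at M06-2X/6-31G(d)//B3LYP-D3(BJ)/def2-SVP in the gas phase, in electronic energy, above the reactant at its lowest located minimum. The next line holds a 47.3 kcal/mol barrier at M06-2X/def2-TZVP//B3LYP-D3(BJ)/def2-SVP in the gas phase, in electronic energy, above the reactant at its lowest located minimum. The remaining single point returns a 44.5 kcal/mol barrier at ωB97X-D/def2-TZVP//B3LYP-D3(BJ)/def2-SVP in the gas phase, in electronic energy, above the reactant at its lowest located minimum.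

What about the energy of the whole step? We keep the same sequence of levels. The geometry's own level returns a -11.9 kcal/mol reaction energy at B3LYP-D3(BJ)/def2-SVP in the gas phase, in electronic energy, between the reactant and the product, each at its lowest located minimum. Then we have a -11.3 kcal/mol reaction energy at B3LYP/def2-SVP//B3LYP-D3(BJ)/def2-SVP in the gas phase, in electronic energy, between the reactant and the product, each at its lowest located minimum. Next stands a -9.3 kcal/mol reaction energy at M06-2X/6-31G(d)//B3LYP-D3(BJ)/def2-SVP in the gas phase, in electronic energy, between the reactant and the product, each at its lowest located minimum. The line below carries a -11.6 kcal/mol reaction energy at M06-2X/def2-TZVP//B3LYP-D3(BJ)/def2-SVP in the gas phase, in electronic energy, between the reactant and the product, each at its lowest located minimum. The column closes with a -13.7 kcal/mol reaction energy at ωB97X-D/def2-TZVP//B3LYP-D3(BJ)/def2-SVP in the gas phase, in electronic energy, between the reactant and the product, each at its lowest located minimum.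

Now we go back to the barriers and set each single point against the geometry's own level, in the same sequence. At the top of the board, with B3LYP-D3(BJ)/def2-SVP as the reference, B3LYP/def2-SVP//B3LYP-D3(BJ)/def2-SVP moves the barrier, counted from the reactant at its lowest located minimum, by no more than 0.3 kcal/mol, in electronic energy in the gas phase: the two values count as about the same. On the next line, with B3LYP-D3(BJ)/def2-SVP as the reference, M06-2X/6-31G(d)//B3LYP-D3(BJ)/def2-SVP gives a barrier, counted from the reactant at its lowest located minimum, that is 6.3 kcal/mol higher, in electronic energy in the gas phase. One line down, with B3LYP-D3(BJ)/def2-SVP as the reference, M06-2X/def2-TZVP//B3LYP-D3(BJ)/def2-SVP gives a barrier, counted from the reactant at its lowest located minimum, that is 5.4 kcal/mol higher, in electronic energy in the gas phase. At the foot of the board, with B3LYP-D3(BJ)/def2-SVP as the reference, ωB97X-D/def2-TZVP//B3LYP-D3(BJ)/def2-SVP gives a barrier, counted from the reactant at its lowest located minimum, that is 2.6 kcal/mol higher, in electronic energy in the gas phase.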